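We have on the board a conjugated diene that carries a hydroxyl group on an inner carbon, and beside it an allene with a tertiary alcohol next to the cumulated carbons: `C=[C:3]([OH:1])[C:5](C)=[C:4](C)C>>C=[C:3]=[C:5](C)[C:4](C)(C)[OH:1]`. The hydroxyl group changes its carbon within one molecule: C4-O1 forms and C3-O1 breaks, and the reacting atoms make a ring of four atoms at the transition state.

In the order reactant end of the path, transition state, product end, the bonds that change have these Wiberg orders (IAO basis, at B3LYP-D3(BJ)/def2-SVP): C4-O1 0.01, 0.58, 0.96; C3-O1 1.06, 0.69, 0.01; C5-C4 1.77, 1.09, 0.94; C3-C5 1.04, 1.44, 1.88.

The oxygen O1 is the atom shared by both of these carbon-oxygen bonds, and among the bonds that form or break the one furthest along at the transition state is C4-O1, which forms, at 60% of its change in bond order; the one least far along is C3-O1, which breaks, at 35%. The synchronicity at the transition state is 0.73: it is counted only over the bonds that form or break (C4-O1 and C3-O1), not over those that only change their order, and 1 would mean that all of them have gone through the same share of their change in bond order.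

The IAO charges on the labelled atoms, at B3LYP-D3(BJ)/def2-SVP, in e, again at the reactant end of the path, the transition state and the product end: C4 0.04, 0.27, 0.25; C5 -0.03, -0.20, -0.04; C3 0.22, 0.18, -0.01; O1 -0.47, -0.40, -0.54.

C4 is the alkene end that bears two methyl groups in the diene and becomes the carbinol carbon of the allene alcohol. In the calculation, on the way to the transition state C4 has become more positive by 0.23 e: the largest such shift among the labelled atoms. Its neighbour C5 is the methyl-bearing carbon between C4 and C3, the one ring atom that has no bond to oxygen on either side of the arrow. For this central carbon, of the three places it is at the transition state that C5 is most negative: by 0.17 e against the reactant end of the path, by 0.16 e against the product end.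

The Wiberg orders of an atom's own changing bonds, summed at the reactant end of the path, then at the transition state, then at the product end: C5 (C5-C4 and C3-C5): 2.81, 2.53, 2.82, with its lowest value at the transition state; C4 (C4-O1 and C5-C4): 1.78, 1.67, 1.90, with its lowest value at the transition state. Lowest at the transition state, by 0.10 or more against both ends, in 95, neither lowest nor highest by that much in 5, highest in 0: that is how the sum of the orders of an atom's changing bonds stands in every 100 labelled atoms, in the steps computed for this set as this one was, that have two or more such bonds and are more negative at the transition state than at either end of the path; C5 is among the 95 with the lowest sum at the transition state.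

For the hydroxyl group's passage across the four-atom ring, from its carbon in the diene to the dimethyl-bearing carbon, the computed path shows a 71.8 kcal/mol barrier in electronic energy above the minimum at the reactant end of the path at ωB97M-V/def2-TZVP//B3LYP-D3(BJ)/def2-SVP in the gas phase.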